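The first thought on seeing the two structures would be of the trifluoroacetyl group, expected to pull hard on its neighbouring double bond. The reaction as drawn is `COC[N:8]=[N+:2]=[N-:6].C[C:5](C)=[CH:7]C(=O)C(F)(F)F>>COC[N:8]1[N:2]=[N:6][C@H:7](C(=O)C(F)(F)F)[C:5]1(C)C`. As drawn, from left to right, this step is a 1,3-dipolar cycloaddition of an azide to an alkene. Partner A is `COC[N:8]=[N+:2]=[N-:6]`, which bears N2, N6 and N8, and partner B is `C[C:5](C)=[CH:7]C(=O)C(F)(F)F`, which bears C5 and C7. The methoxymethyl group stands on N8, two methyl groups stand on C5, and the trifluoroacetyl group stands on C7. Two bonds form, N8-C5 and N6-C7, and they close a ring of five atoms with N2 between N8 and N6.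

The forecaster reasoned that the filled orbital of the azide would meet the empty orbital of the alkene. The two methyl groups on C5 should get in the way of N8. The forecaster concluded that N8-C5 would stay considerably long at the transition state. N6-C7 was expected to be well advanced and relatively short. On height, azides would be slow partners because the dipole should have to bend and the alkene should lose its conjugation with the carbonyl group. The forecaster thought that the trifluoroacetyl group would ease this cost, and that the two methyl groups would add to it. The forecaster pictured both new bonds still long at the top of the climb. The alkene carbons should already have bent noticeably. The forecaster judged that the transition state would sit centrally between reactants and product.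

Now the calculation. The path has a single stage, and the saddle point has a single imaginary frequency of 374i cm-1. The optimised structure there is s-cis, with the oxygen of the carbonyl group on C7 on the same side of its bond to C7 as the double bond C5-C7.

The new bond at C5 comes with N8-C5 measuring 1.48 Å at the product end of the path and N8-C5 measuring 2.03 Å at the transition state. The forecast of 2.40 Å for N8-C5 turned out 0.37 Å too long. The new bond at C7 comes with N6-C7 measuring 1.49 Å at the product end of the path and N6-C7 measuring 2.26 Å at the transition state. The forecast of 2.15 Å for N6-C7 turned out 0.11 Å too short, which counts as a hit. N8-C5 makes up 49% of the stretching of the two forming bonds in the imaginary mode, and N6-C7 makes up 51% of the stretching of the two forming bonds in the imaginary mode.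

Now the height of the climb. The level is ωB97X-D/def2-TZVP//B3LYP-D3(BJ)/def2-SVP in the gas phase, the energies are given in free energy (harmonic, 1 atm) and a barrier is counted from the complex of the two partners, unless something else is named. The whole step comes with a -11.0 kcal/mol reaction energy at ωB97X-D/def2-TZVP//B3LYP-D3(BJ)/def2-SVP in the gas phase, in free energy (harmonic, 1 atm), between the minima at the two ends of the path. Level after level on the same structures (the saddle point and the minima on both sides, from B3LYP-D3(BJ)/def2-SVP), the barrier in free energy (harmonic, 1 atm) above the complex of the two partners in the gas phase reads 21.8 kcal/mol at B3LYP-D3(BJ)/def2-SVP, 21.3 kcal/mol at B3LYP-D3(BJ)/6-31G(d), 24.3 kcal/mol at M06-2X/6-311+G(d,p), 26.8 kcal/mol at M06-2X/def2-TZVP and 27.1 kcal/mol at ωB97X-D/def2-TZVP. The blind forecast of 26.0 kcal/mol for the barrier in free energy (harmonic, 1 atm) above the complex of the two partners at ωB97X-D/def2-TZVP//B3LYP-D3(BJ)/def2-SVP in the gas phase turned out 1.1 kcal/mol too low, which counts as a hit.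

The charges are IAO charges and the bond orders are of Wiberg's kind, in the IAO basis, at B3LYP-D3(BJ)/def2-SVP. How far have the new bonds come at the saddle point? The structure carries a bond order of 0.40 for N8-C5 at the transition state and a bond order of 0.30 for N6-C7. The other bonds of the reacting atoms show a bond order of 1.40 for N8-N2, a bond order of 1.36 for C5-C7 and a bond order of 2.13 for N2-N6. N8-C5 stands at 43% of its change in bond order, and N6-C7 stands at 31% of its change in bond order. The forecast that N6-C7 would lead does not hold: N8-C5 is the shorter and more advanced bond. On average the two forming bonds stand at 37% of their change in bond order. The blind forecast that the transition state would be central does not hold: the transition state is early.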